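How high is the barrier of this step, when one saddle point can be quoted with so many different numbers?

Let us begin with the drawing: `[CH:3]#[N+:6][S-:5].C[C:1](C)=[CH:8]c1ccccc1Cl>>C[C:1]1(C)[CH:3]=[N:6][S:5][C@@H:8]1c1ccccc1Cl`. In the left partner, C3 carries one hydrogen and a triple bond to N6, and N6 carries S5; as drawn, N6 has the positive charge and S5 the negative one. In the alkene, C1 bears two methyl groups, while C8 bears one hydrogen and a phenyl ring with chlorine in an ortho position. Two new bonds form, C3-C1 and S5-C8, while C1-C8 drops to a single bond and C3-N6 to a double bond. The product has a five-membered ring.

As drawn, from left to right, this step is a 1,3-dipolar cycloaddition of a nitrile sulfide to an alkene.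

The forecaster reasoned that a nitrile sulfide would be a weakly bound dipole of high energy, ready to react with alkenes. It reasoned that the two methyl groups on C1 would raise the barrier somewhat. The conjugation of the aryl ring with the alkene should be partly sacrificed. The forecaster concluded that the high energy of the dipole should outweigh these costs. The forecaster argued that two sigma bonds replacing two pi bonds should make the step strongly exothermic. It expected the weak carbon-sulfur bond and the lost conjugation to pay back some of that energy.

Before any energy, we need one convention: what follows is electronic energy at ωB97M-V/def2-TZVP on geometries from B3LYP-D3(BJ)/def2-SVP in the gas phase wherever nothing else is named, with each barrier counted from the separated molecules.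

Take the bare saddle point to begin with. The calculation finds a barrier of 12.0 kcal/mol in electronic energy above the separated molecules at ωB97M-V/def2-TZVP//B3LYP-D3(BJ)/def2-SVP in the gas phase. The blind forecast of 12.0 kcal/mol for the barrier in electronic energy above the separated molecules at ωB97M-V/def2-TZVP//B3LYP-D3(BJ)/def2-SVP in the gas phase is exactly the calculated value and counts as a hit.

Zero-point energy is the vibrational energy that a molecule keeps even at absolute zero. Adding it gives a barrier of 13.1 kcal/mol in electronic energy with zero-point energy above the separated molecules at ωB97M-V/def2-TZVP//B3LYP-D3(BJ)/def2-SVP in the gas phase. Enthalpy comes next, with a barrier of 12.5 kcal/mol in enthalpy above the separated molecules at ωB97M-V/def2-TZVP//B3LYP-D3(BJ)/def2-SVP in the gas phase. Moving to free energy brings a barrier of 24.3 kcal/mol in free energy (harmonic, 1 atm) above the separated molecules at ωB97M-V/def2-TZVP//B3LYP-D3(BJ)/def2-SVP in the gas phase. A different treatment of the soft vibrations gives a barrier of 24.9 kcal/mol in free energy (low modes after Grimme, 1 atm) above the separated molecules at ωB97M-V/def2-TZVP//B3LYP-D3(BJ)/def2-SVP in the gas phase. The standard state is the remaining choice, and it gives a barrier of 22.4 kcal/mol in free energy (harmonic, 1 M) above the separated molecules at ωB97M-V/def2-TZVP//B3LYP-D3(BJ)/def2-SVP in the gas phase. Its counterpart with the Grimme treatment is a barrier of 23.0 kcal/mol in free energy (low modes after Grimme, 1 M) above the separated molecules at ωB97M-V/def2-TZVP//B3LYP-D3(BJ)/def2-SVP in the gas phase.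

So far every count has started from the separated molecules. The two partners can also start from the complex that they form at the reactant end of the path. From that minimum, the calculation has a barrier of 17.8 kcal/mol in electronic energy above the complex of the two partners at ωB97M-V/def2-TZVP//B3LYP-D3(BJ)/def2-SVP in the gas phase. How far apart do the two zeros lie? Counted from the complex of the two partners the barrier in electronic energy at B3LYP-D3(BJ)/def2-SVP in the gas phase is 7.2 kcal/mol higher than counted from the separated molecules. One caution: in a basis of this size each partner borrows the other's basis functions once the two are close, which lowers the complex and the transition state by a few kcal/mol against the separated molecules (basis-set superposition). From the same complex, the free-energy counterpart is a barrier of 19.9 kcal/mol in free energy (low modes after Grimme, 1 atm) above the complex of the two partners at ωB97M-V/def2-TZVP//B3LYP-D3(BJ)/def2-SVP in the gas phase.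

Now to where the step leads. The path ends with a reaction energy in electronic energy between the minima at the two ends of the path at ωB97M-V/def2-TZVP//B3LYP-D3(BJ)/def2-SVP in the gas phase that comes to -45.9 kcal/mol. The same two minima show a reaction energy in electronic energy between the minima at the two ends of the path at B3LYP-D3(BJ)/def2-SVP in the gas phase that comes to -37.5 kcal/mol. The two sides have a reaction energy in electronic energy between the separate, relaxed molecules of the two sides at ωB97M-V/def2-TZVP//B3LYP-D3(BJ)/def2-SVP in the gas phase that comes to -51.7 kcal/mol. The blind forecast of -40.0 kcal/mol for the reaction energy in electronic energy between the separate, relaxed molecules of the two sides at ωB97M-V/def2-TZVP//B3LYP-D3(BJ)/def2-SVP in the gas phase lies 11.7 kcal/mol over the calculated value.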